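`C=C/[CH:7]=[N+:2](/C)[O-:1].CC(=O)N(C)C[C:3]#[CH:6]`

Both reactions start from the same molecule, `C=C/[CH:7]=[N+:2](/C)[O-:1]`. In both, its C7 and O1 add across a carbon-carbon triple bond whose ends are labelled C6 and C3. C7-C6 forms, O1-C3 forms, C7-N2 drops to a single bond, C3-C6 drops to a double bond, and a ring of five atoms closes. C6 carries a hydrogen in both reactions, and C3 carries a methylene carbon in both. The reaction of the acetyl(methyl)amino member is drawn as `C=C/[CH:7]=[N+:2](/C)[O-:1].CC(=O)N(C)C[C:3]#[CH:6]>>C=C[C@@H:7]1[N:2](C)[O:1][C:3](CN(C)C(C)=O)=[CH:6]1`, that of the ethoxy member as `C=C/[CH:7]=[N+:2](/C)[O-:1].CCOC[C:3]#[CH:6]>>C=C[C@H:7]1[N:2](C)[O:1][C:3](COCC)=[CH:6]1`.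

The one change sits on that methylene carbon: an ethoxy group in one member, an acetyl(methyl)amino group in the other. Neither group stands on an atom that gains a bond: the methylene carbon lies between the group and C3.

What has to be known, then? Does a group at this distance change the barrier at all? Does it reach the two new bonds? Does it touch the charges on the reacting atoms? And does it show at the end of the step?

A barrier needs its terms fixed: unless the sentence names something else, read every energy as electronic energy at ωB97M-V/def2-TZVP on geometries from B3LYP-D3(BJ)/def2-SVP in the gas phase and every barrier as measured from the separated molecules. Between the two structures, from the ethoxy member to the acetyl(methyl)amino member the barrier in electronic energy above the separated molecules at ωB97M-V/def2-TZVP//B3LYP-D3(BJ)/def2-SVP in the gas phase goes down by 1.1 kcal/mol, from 12.7 kcal/mol to 11.6 kcal/mol.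

One gap in one number leaves the saddle points themselves unexamined. Looking at them requires a measure of bond change and of charge: charges are IAO charges and bond orders are Wiberg bond orders in the IAO basis, at B3LYP-D3(BJ)/def2-SVP. Where on the path do the two saddle points stand? The transition state is early in both members.

The group hangs from the carbon attached to C3. The bond to ask about there is O1-C3, and then C7-C6, at the other end of the triple bond. Has either moved between the members, and have the charges on C3, C6, O1 and C7? The two members are about the same in the share of its change in bond order that C7-C6 has made, the share of its change in bond order that O1-C3 has made, the charge on C7, the charge on O1, the charge on C6 and the charge on C3, all at the transition state.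

What remains open is the end of the path, where the ring stands finished, as `C=C[C@H]1C=C(CN(C)C(C)=O)ON1C` in the acetyl(methyl)amino member and as `C=C[C@@H]1C=C(COCC)ON1C` in the ethoxy member. At that end, the reaction energy in electronic energy between the separate, relaxed molecules of the two sides at ωB97M-V/def2-TZVP//B3LYP-D3(BJ)/def2-SVP in the gas phase for the acetyl(methyl)amino member, -48.7 kcal/mol, is lower than that for the ethoxy member, -47.4 kcal/mol.

A careful reader also asks how the two barriers stand at the level that produced the geometries. The barrier in electronic energy above the separated molecules at B3LYP-D3(BJ)/def2-SVP in the gas phase for the ethoxy member, 9.0 kcal/mol, and that for the acetyl(methyl)amino member, 8.1 kcal/mol, are about the same.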